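Which bonds have to be made and broken in `COC(=O)[C:3]1=[C:4](c2cccc(C#N)c2)[N:5](C)[C:1](=[O:2])[C:10]1=[O:8]>>COC(=O)[C:3](/[C:4](c1cccc(C#N)c1)=[N:5]/C)=[C:10]=[O:8].[C-:1]#[O+:2]`?

The step drawn here, read from left to right, is a loss of carbon monoxide from a pyrrole-2,3-dione to an imidoylketene.

What does the reactant hold? The structure `COC(=O)[C:3]1=[C:4](c2cccc(C#N)c2)[N:5](C)[C:1](=[O:2])[C:10]1=[O:8]` is a five-membered ring of one nitrogen and four carbons. Going round it, N5 is joined to C1 and to C4, C1 to C10, C10 to C3, and C3 to C4 by a double bond. C1 carries O2 and C10 carries O8, each as a carbonyl oxygen, and these two carbonyl carbons are bonded to each other.

Which bonds break, and which form? Two bonds break, N5-C1 and C1-C10, and both of them end on C1. No new bond forms between atoms that were unbonded in the reactant. C1 has three neighbours in the ring, N5, C10 and O2, and of these it keeps O2. This pair of atoms comes away as carbon monoxide, `[C-]#[O+]`.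

What becomes of the bonds that remain? N5-C4 rises to a double bond. C3-C4 drops to a single bond. C10-C3 rises to a double bond. C1-O2, drawn double in the ring, is drawn triple in carbon monoxide.

What is left behind? The ring has opened to the chain `C/[N:5]=[C:4](/[C:3](=[C:10]=[O:8])C(=O)OC)c1cccc(C#N)c1`. In it, C3 stands between C4 and C10 and still carries its ester carbon. C10 now has two neighbours, C3 and O8, each joined to it by a double bond, which makes the ketene end of the chain. N5 also has two neighbours, C4 and its methyl carbon, which makes the imine end.

What sits on the reacting atoms? N5 bears a methyl group. C4 bears a phenyl ring with a cyano group in the meta position. C3 bears a methyl ester group. C1 and C10 bear no substituent beyond their oxygens. Each of these groups stays on its atom from one end of the step to the other.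

How far have N5-C1 and C1-C10 come at the saddle point, and where does this step stand among its like?

At B3LYP-D3(BJ)/def2-SVP in the gas phase: electronic energies, counted from the minimum at the reactant end of the path; a bond's progress is the share made of its change in Wiberg bond order between the path's two ends. The step has a barrier of 44.7 kcal/mol and a reaction energy of +34.8 kcal/mol. The saddle point has N5-C1 at 2.11 Å (bond order 0.30) and C1-C10 at 2.26 Å (bond order 0.25). At the saddle point the two breaking bonds have come 73% of their way on the mean; its class, 49 steps computed alike, has a median of 75%, with eight of ten from 71% to 78%: this step lies inside that span. Cut in two at their median reaction energy, +39.7 kcal/mol, these steps part so: the less uphill half has its saddle points at a median of 73%, the other half at 75%: in this class the bonds have come less far at the saddle points of the less uphill steps; this step is of the less uphill half. Its class beside two others computed alike, in the order of their median reaction energies; each gives that median and the median of how far the bonds have come at the saddle points: a 1,3-dipolar cycloaddition of a nitrile sulfide to an alkene, 410 steps: -33.6 kcal/mol, 27%; a 1,3-dipolar cycloaddition of a nitrone to an alkene, 415 steps: -20.9 kcal/mol, 39%; this step's class, 49 steps: +39.7 kcal/mol, 75%. On a next step of this step's class allow for 4 points to either side of the class's median: eight of ten or more of its steps lie within that; less far the less uphill that next step is. With the geometries unchanged, a better level, ωB97M-V/def2-TZVP, gives this step a reaction energy of +25.3 kcal/mol. At ωB97M-V/def2-TZVP the median reaction energy for this step's class would be about +31 kcal/mol in place of +39.7 kcal/mol. At ωB97M-V/def2-TZVP the median reaction energy for the 1,3-dipolar cycloaddition of a nitrile sulfide to an alkene would be about -44 kcal/mol in place of -33.6 kcal/mol.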